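Could you walk me through this step, from one side of the drawing to the other?

Gladly. Start with the drawing, `CC(=O)OCc1cccc[c:4]1[N+:7]#[C-:1]>>CC(=O)OCc1cccc[c:4]1[C:1]#[N:7]`, and look at what sits on C4 and next to it. The step drawn here, read from left to right, is a rearrangement of an isocyanide to a nitrile.

C4 is a carbon of a benzene ring. In the reactant it carries the isocyano group through N7, and N7 is joined by a triple bond to the terminal atom C1. N7 bears a formal positive charge and C1 a formal negative one. The ring carbon next to C4 carries a methylene group, and an oxygen on that methylene ties it to an acetyl group, which makes the molecule an acetate ester.

The product is an isomer of that ester. Here C4 carries a cyano group, bound through C1, and N7 is the terminal atom of the triple bond. Neither of these two atoms bears a formal charge.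

Between the two sides, C4-C1 forms as a new bond and C4-N7 breaks. C1 has one neighbour, N7, in the reactant and two, C4 and N7, in the product. N7 has two neighbours in the reactant and one in the product.

The comparison is of electronic energies in the gas phase; reaction energies are differences between the reactant and the product, each at its lowest located minimum; one set of geometries, optimised at B3LYP-D3(BJ)/def2-SVP, serves both levels. This step's reaction energy reads -19.1 kcal/mol at B3LYP-D3(BJ)/def2-SVP and -20.7 kcal/mol at B3LYP-D3(BJ)/def2-TZVP: the reaction energy shifts by -1.6 kcal/mol. Within the class, over 192 counted steps, the shift has a median of -1.6 kcal/mol, eight of ten from -1.7 kcal/mol to -1.3 kcal/mol; this step, one of those counted, lies inside that span. On a further step of the class, the estimate of the reaction energy at B3LYP-D3(BJ)/def2-TZVP is the value at B3LYP-D3(BJ)/def2-SVP less 1.6 kcal/mol, with a margin of 0.3 kcal/mol, as far as that span reaches from the median; the margin tells how well the one level can stand in for the other in this class, not how accurate either is. Worked on this step, -19.1 kcal/mol less 1.6 kcal/mol makes -20.7 kcal/mol: the value at B3LYP-D3(BJ)/def2-TZVP, to the tenth.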